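In `CO[C:1](C)=[CH2:3].C[C:2](=[O:10])[O:9][OH:6]>>CO[C@@:1]1(C)[CH2:3][O:6]1.C[C:2]([OH:10])=[O:9]`, C1 carries a methoxy group and a methyl group and is double-bonded to the methylene end C3, while O6 of the peracid carries H6 and is bonded to O9, which sits on the carbon C2 beside the carbonyl oxygen O10. The step drawn here, read from left to right, is an epoxidation of an alkene by a peracid (the Prilezhaev reaction). Read off the two sides, three bonds form and two break: C3-O6, C1-O6 and H6-O10 are new, and O6-H6 and O6-O9 are lost. As drawn, C3-C1 drops to a single bond, C2-O10 drops to a single bond, and O9-C2 rises to a double bond.

From the structures, one would expect the methoxy and methyl groups on C1 to make the alkene strongly nucleophilic. Attack on the electrophilic O6 should then be easy, and the barrier should be lower than for a plain alkene. The forecaster reasoned that O6-O9 would lengthen as the alkene pushed electron density into its antibonding orbital. It expected H6 to move only once O6 had begun to become a ring oxygen, so O6-O9 should change before O6-H6. The forecaster judged that an exothermic step with a strong nucleophile should have an early transition state. It inferred that the lagging proton shift would give a path in two stages: oxygen transfer with O6-O9 cleavage, then proton migration.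

For the calculation, the level is B3LYP-D3(BJ)/def2-SVP in the gas phase and the energies are given in electronic energy, unless something else is named; a barrier is counted from the complex of the two partners. Throughout, bond orders are Wiberg bond orders in the IAO basis. The bonds to follow all run through O6 or H6. 1% into the stretch of the path in which the bonds change, the electronic energy at B3LYP-D3(BJ)/def2-SVP in the gas phase stands at 8.5 kcal/mol above the complex of the two partners; C3-O6 is 2.37 Å long (bond order 0.07), C1-O6 is 2.66 Å long (0.03), H6-O10 is 1.76 Å long (0.10), O6-H6 is 0.99 Å long (0.75), O6-O9 is 1.52 Å long (0.88).

Where does the transition state lie? The transition state lies at 23% of the stretch of the path in which the bonds change. The blind forecast that the transition state would be early holds: judged by how far the bond changes have come, the transition state is early. The saddle point carries a barrier of 15.4 kcal/mol in electronic energy above the complex of the two partners at B3LYP-D3(BJ)/def2-SVP in the gas phase, set beside a barrier of 25.1 kcal/mol in electronic energy above the complex of the two partners at ωB97M-V/def2-TZVP//B3LYP-D3(BJ)/def2-SVP in the gas phase. The blind forecast of 12.0 kcal/mol for the barrier in electronic energy above the complex of the two partners at B3LYP-D3(BJ)/def2-SVP in the gas phase lies 3.4 kcal/mol under the calculated value.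

How do the two new carbon-oxygen bonds compare at that saddle point? At the transition state, C1-O6 is less advanced than C3-O6.

Do the bonds change together or one after the other? Along the path C3-O6 changes before C1-O6, and along the path O6-O9 changes before C1-O6. For the bonds at O6, O6-O9 is half changed at 25% of the stretch of the path in which the bonds change, and O6-H6 is half changed at 71% of that stretch. Concerning the sequence at O6, the blind forecast that O6-O9 would change before O6-H6 along the path holds: along the path O6-H6 lags behind O6-O9. The bonds at H6 are next. Along the path H6-O10 and O6-H6 change together. As for the shape of the path as a whole, the blind forecast that the path would run in two stages does not hold: the path has a single stage.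

Now look at C1-O6 and H6-O10. 75% into the stretch of the path in which the bonds change, the electronic energy at B3LYP-D3(BJ)/def2-SVP in the gas phase stands at 16.7 kcal/mol below the complex of the two partners; C3-O6 is 1.40 Å long (bond order 0.99), C1-O6 is 2.04 Å long (0.42), H6-O10 is 1.11 Å long (0.58), O6-H6 is 1.40 Å long (0.28), O6-O9 is 2.39 Å long (0.02). At 75% of that stretch the path is not yet at its end: the energy there lies 37.1 kcal/mol above the minimum at the product end of the path. The step has a -53.8 kcal/mol reaction energy in electronic energy between the minima at the two ends of the path at B3LYP-D3(BJ)/def2-SVP in the gas phase.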